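At the reactant end of the path stands the sulfoxide `C[S@@:5](=[O:4])[C:8]1(c2ccc(C#N)cc2)CC[CH2:1]1`. The molecule holds a four-membered carbon ring. Its sulfur carries three groups: a methyl group, an oxygen drawn with a double bond, and a carbon of that ring. That ring carbon also bears a phenyl ring with a cyano group para to the point of attachment. In the labels of the drawn reaction, S5 is the sulfur, O4 its oxygen, C8 the ring carbon bonded to S5, and C1 the neighbouring ring carbon, with H1 as one of the two hydrogens on C1. The whole change reads `C[S@@:5](=[O:4])[C:8]1(c2ccc(C#N)cc2)CC[CH2:1]1>>C[S:5][OH:4].N#Cc1ccc([C:8]2=[CH:1]CC2)cc1`. The step drawn here, read from left to right, is a sulfoxide syn elimination.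

On the right-hand side the former H1 is bonded to O4, and S5 stays bonded to O4 and to the methyl group. The other fragment holds the ring and the aryl group, with a double bond between C1 and C8. Read from the drawing, H1-O4 forms, H1-C1 breaks and C8-S5 breaks, while C1-C8 rises to a double bond and S5-O4 drops to a single bond. What the drawing leaves open is where on the path the transition state lies, how high it stands and how the energies of the two ends compare.

By bond order is meant the Wiberg bond order in the IAO basis. What follows is electronic energy at B3LYP-D3(BJ)/def2-SVP in the gas phase, with each barrier counted from the minimum at the reactant end of the path, wherever nothing else is named. Along the path the bonds change in one stage. The atoms to watch along the path are H1, O4, C1 and S5, and the first stop lies on the climb. At 49% of the stretch of the path in which the bonds change, the electronic energy at B3LYP-D3(BJ)/def2-SVP in the gas phase is 17.2 kcal/mol above the minimum at the reactant end of the path, with H1-O4 at 1.66 Å (bond order 0.14), H1-C1 at 1.13 Å (0.79), C8-S5 at 2.50 Å (0.43).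

Where does the transition state lie? The transition state lies at 65% of the stretch of the path in which the bonds change. What are the distances at H1 and at S5 there? At 65% of the stretch of the path in which the bonds change, the electronic energy at B3LYP-D3(BJ)/def2-SVP in the gas phase is 21.6 kcal/mol above the minimum at the reactant end of the path, with H1-O4 at 1.31 Å (bond order 0.38), H1-C1 at 1.30 Å (0.50), C8-S5 at 2.60 Å (0.28). How high is that point as a barrier? The calculation gives a 21.6 kcal/mol barrier above the minimum at the reactant end of the path, in electronic energy at B3LYP-D3(BJ)/def2-SVP in the gas phase, and beside it stands a 36.8 kcal/mol barrier above the minimum at the reactant end of the path, in electronic energy at ωB97M-V/def2-TZVP//B3LYP-D3(BJ)/def2-SVP in the gas phase. How much of the change in bond order has been made at the transition state? The three forming and breaking bonds have made 53% of their change in bond order at the transition state, on average: by that measure (under 40% early, over 60% late) it is central; where it lies on the way, in per cent of the stretch, is another measure. How do H1-C1 and H1-O4 compare there? At the transition state, H1-C1 and H1-O4 are about equally far along.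

Beyond the transition state the atoms to watch are again H1, C1 and S5. At 75% of the stretch of the path in which the bonds change, the electronic energy at B3LYP-D3(BJ)/def2-SVP in the gas phase is 15.6 kcal/mol above the minimum at the reactant end of the path, with H1-O4 at 1.02 Å (bond order 0.70), H1-C1 at 1.62 Å (0.17), C8-S5 at 2.64 Å (0.14). The path goes on beyond the point at 75% of that stretch: the energy there is still 12.0 kcal/mol above the minimum at the product end of the path. The drawn step carries a reaction energy of 3.6 kcal/mol between the minima at the two ends of the path, in electronic energy at B3LYP-D3(BJ)/def2-SVP in the gas phase. Oxidised sulfur needs a larger basis than def2-SVP. This step's reaction energy is better taken from ωB97M-V/def2-TZVP, which on the same geometries gives +13.3 kcal/mol.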